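I begin with the bonds, reading them off `C[C:9]1(C)[C:3](=O)[O:8][C@@H:4]1C(F)(F)F>>C[C:9](C)=[C:3]=O.FC(F)(F)[CH:4]=[O:8]`. C9-C4 has to break. O8-C3 has to break. C9-C3 rises to a double bond. C4-O8 rises to a double bond. I check the ring as drawn: C9, C3, O8 and C4 make four atoms. C9 carries two methyl groups. C4 carries a hydrogen and the trifluoromethyl group. C3 keeps its carbonyl oxygen and ends up in the middle of `CC(C)=C=O`. C4 and O8 leave as `O=CC(F)(F)F`. I name the step now.

The step drawn here, read from left to right, is a [2+2] cycloreversion of a beta-lactone to a ketene and a carbonyl compound.

Now the geometries. The saddle point and the minima on both sides were optimised at B3LYP-D3(BJ)/def2-SVP. Every other level I use is a single point on those geometries. Three things are open. How high is the barrier? What does the step cost from one side to the other? How far do these two numbers differ from level to level?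

I need a convention before any energy. What follows is electronic energy at B3LYP-D3(BJ)/def2-SVP in the gas phase wherever nothing else is named, with each barrier counted from the reactant at its lowest located minimum.

I start with the level of the optimisation. The calculation finds a 58.7 kcal/mol barrier in electronic energy above the reactant at its lowest located minimum at B3LYP-D3(BJ)/def2-SVP in the gas phase. The step as a whole carries a reaction energy of 41.8 kcal/mol in electronic energy between the separate, relaxed molecules of the two sides at B3LYP-D3(BJ)/def2-SVP in the gas phase.

I keep the geometries and turn to the next level. Here I get a 63.6 kcal/mol barrier in electronic energy above the reactant at its lowest located minimum at M06-2X/6-31G(d)//B3LYP-D3(BJ)/def2-SVP in the gas phase. For the whole step I get a reaction energy of 46.9 kcal/mol in electronic energy between the separate, relaxed molecules of the two sides at M06-2X/6-31G(d)//B3LYP-D3(BJ)/def2-SVP in the gas phase. I note the shift. Going from B3LYP-D3(BJ)/def2-SVP to M06-2X/6-31G(d)//B3LYP-D3(BJ)/def2-SVP, in electronic energy in the gas phase, raises the barrier, counted from the reactant at its lowest located minimum, by 4.9 kcal/mol.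

Next is a level with the basis set of the optimisation and another functional. On the same geometries I read a 66.0 kcal/mol barrier in electronic energy above the reactant at its lowest located minimum at ωB97X-D/def2-SVP//B3LYP-D3(BJ)/def2-SVP in the gas phase. The two sides stand apart by a reaction energy of 47.4 kcal/mol in electronic energy between the separate, relaxed molecules of the two sides at ωB97X-D/def2-SVP//B3LYP-D3(BJ)/def2-SVP in the gas phase. Again I write down the shift. Going from B3LYP-D3(BJ)/def2-SVP to ωB97X-D/def2-SVP//B3LYP-D3(BJ)/def2-SVP, in electronic energy in the gas phase, raises the barrier, counted from the reactant at its lowest located minimum, by 7.3 kcal/mol.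

One level remains. It keeps the functional I just used and changes the basis set. The calculation now has a 62.1 kcal/mol barrier in electronic energy above the reactant at its lowest located minimum at ωB97X-D/def2-TZVP//B3LYP-D3(BJ)/def2-SVP in the gas phase. For the step as a whole it has a reaction energy of 40.5 kcal/mol in electronic energy between the separate, relaxed molecules of the two sides at ωB97X-D/def2-TZVP//B3LYP-D3(BJ)/def2-SVP in the gas phase. That leaves the final shift. Going from B3LYP-D3(BJ)/def2-SVP to ωB97X-D/def2-TZVP//B3LYP-D3(BJ)/def2-SVP, in electronic energy in the gas phase, raises the barrier, counted from the reactant at its lowest located minimum, by 3.3 kcal/mol.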